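`F/[CH:6]=[CH:8]/[CH:2]=[CH2:9].COC(=O)[C:1](CO)=[CH2:3]`

At the saddle point the reacting atoms C1, C3, C6, C8, C2 and C9 form a ring of six atoms, in an endo arrangement with the diene s-cis. The diene `F/[CH:6]=[CH:8]/[CH:2]=[CH2:9]` carries fluorine on C6 and ends in the methylene carbon C9. The alkene `COC(=O)[C:1](CO)=[CH2:3]` has on C1 both the methyl ester group and the hydroxymethyl group, while C3 is an unsubstituted methylene carbon. Reading the product `COC(=O)[C@:1]1(CO)[CH2:9][CH:2]=[CH:8][C@H:6](F)[CH2:3]1` against these two molecules shows which bonds change. C9-C1 forms and C6-C3 forms, so a cyclohexene ring closes. C9-C2 drops to a single bond, C8-C6 drops to a single bond and C1-C3 drops to a single bond, whereas C2-C8 rises to a double bond. C1 becomes a quaternary stereocentre and C6, with its fluorine, a second one.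

The saddle point and the minima on both sides were optimised at B3LYP-D3(BJ)/def2-SVP in the gas phase; each of the other levels is a single point on those structures. How high is the barrier at the level of the geometry? What do the other levels make of the same step, and by how much does each number differ from that of the geometry's own level? As a convention, energies are given in electronic energy at B3LYP-D3(BJ)/def2-SVP in the gas phase, unless something else is named, and a barrier is counted from the separated molecules.

For the level of the optimisation the result is a barrier of 9.9 kcal/mol in electronic energy above the separated molecules at B3LYP-D3(BJ)/def2-SVP in the gas phase. The single points then give a barrier of 21.2 kcal/mol in electronic energy above the separated molecules at B3LYP/6-31G(d)//B3LYP-D3(BJ)/def2-SVP in the gas phase. Next stands a barrier of 8.5 kcal/mol in electronic energy above the separated molecules at PBE0-D3(BJ)/def2-SVP//B3LYP-D3(BJ)/def2-SVP in the gas phase. The remaining level yields a barrier of 17.4 kcal/mol in electronic energy above the separated molecules at M06-2X/def2-TZVP//B3LYP-D3(BJ)/def2-SVP in the gas phase.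

How much energy is set free once both new bonds are closed? The optimisation level gives a reaction energy in electronic energy between the separate, relaxed molecules of the two sides at B3LYP-D3(BJ)/def2-SVP in the gas phase that comes to -48.1 kcal/mol. In the same order of levels there follows a reaction energy in electronic energy between the separate, relaxed molecules of the two sides at B3LYP/6-31G(d)//B3LYP-D3(BJ)/def2-SVP in the gas phase that comes to -37.2 kcal/mol. Then comes a reaction energy in electronic energy between the separate, relaxed molecules of the two sides at PBE0-D3(BJ)/def2-SVP//B3LYP-D3(BJ)/def2-SVP in the gas phase that comes to -57.3 kcal/mol. The list of reaction energies closes with a reaction energy in electronic energy between the separate, relaxed molecules of the two sides at M06-2X/def2-TZVP//B3LYP-D3(BJ)/def2-SVP in the gas phase that comes to -45.4 kcal/mol.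

The barriers are now set against that of the geometry's own level, one level at a time. Going from B3LYP-D3(BJ)/def2-SVP to B3LYP/6-31G(d)//B3LYP-D3(BJ)/def2-SVP, in electronic energy in the gas phase, raises the barrier, counted from the separated molecules, by 11.2 kcal/mol. Going from B3LYP-D3(BJ)/def2-SVP to PBE0-D3(BJ)/def2-SVP//B3LYP-D3(BJ)/def2-SVP, in electronic energy in the gas phase, lowers the barrier, counted from the separated molecules, by 1.5 kcal/mol. Going from B3LYP-D3(BJ)/def2-SVP to M06-2X/def2-TZVP//B3LYP-D3(BJ)/def2-SVP, in electronic energy in the gas phase, raises the barrier, counted from the separated molecules, by 7.4 kcal/mol.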